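`C=C[C:4]#[N+:7][O-:8].C[C:2](F)=[CH2:9]`

Student: How high is the barrier for this cycloaddition, and how does the number depend on the level at which it is evaluated?

Tutor: Start with the bonds. Two new bonds close the ring of the product: C4-C9 forms, and O8-C2 forms. You can read the partners off the drawn reaction, `C=C[C:4]#[N+:7][O-:8].C[C:2](F)=[CH2:9]>>C=C[C:4]1=[N:7][O:8][C@@:2](C)(F)[CH2:9]1`. One of them is `C=C[C:4]#[N+:7][O-:8]`, a chain in which C4 is triply bonded to the positively charged N7, and N7 carries the negatively charged O8. A vinyl group sits on C4 and stays as it is. The second partner is `C[C:2](F)=[CH2:9]`, where C2 bears a methyl group and a fluorine, and C9 is the methylene end.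

In the drawn structures the triple bond C4-N7 drops to a double bond, and the double bond C9-C2 drops to a single bond. The product `C=C[C:4]1=[N:7][O:8][C@@:2](C)(F)[CH2:9]1` is a ring of five atoms in which both formal charges have gone. At the saddle point the reacting atoms C4, N7, O8, C2 and C9 form a ring of five atoms.

The saddle point and the minima on both sides were optimised once, and every further level is a single point on those geometries. Before any energy we need a convention: the level is B3LYP-D3(BJ)/def2-SVP in the gas phase and the energies are given in electronic energy, unless something else is named; a barrier is counted from the separated molecules.

Now the open questions. What does the change of level do to the barrier, in which direction, and by how much? Take the two further levels one at a time. For the one, in electronic energy in the gas phase, the change from B3LYP-D3(BJ)/def2-SVP to M06-2X/6-311+G(d,p)//B3LYP-D3(BJ)/def2-SVP raises the barrier, counted from the separated molecules, by 5.5 kcal/mol. For the other, in electronic energy in the gas phase, the change from B3LYP-D3(BJ)/def2-SVP to ωB97M-V/def2-TZVP//B3LYP-D3(BJ)/def2-SVP raises the barrier, counted from the separated molecules, by 4.9 kcal/mol.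

With the shifts in hand, how high does the saddle point stand in each case? In the calculation, on the geometries optimised at B3LYP-D3(BJ)/def2-SVP, the saddle point's and those of the minima on both sides, the barrier in electronic energy above the separated molecules in the gas phase comes to 9.0 kcal/mol at B3LYP-D3(BJ)/def2-SVP, 14.5 kcal/mol at M06-2X/6-311+G(d,p) and 13.9 kcal/mol at ωB97M-V/def2-TZVP.

What about the energy of the reaction as a whole, from the two partners to the closed ring? At the geometry's own level the ring closure comes with a -51.2 kcal/mol reaction energy in electronic energy between the separate, relaxed molecules of the two sides at B3LYP-D3(BJ)/def2-SVP in the gas phase. The next single points yield a -56.9 kcal/mol reaction energy in electronic energy between the separate, relaxed molecules of the two sides at M06-2X/6-311+G(d,p)//B3LYP-D3(BJ)/def2-SVP in the gas phase. The remaining level returns a -58.6 kcal/mol reaction energy in electronic energy between the separate, relaxed molecules of the two sides at ωB97M-V/def2-TZVP//B3LYP-D3(BJ)/def2-SVP in the gas phase.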